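`N#C[C@@H:9]1[C:1](=O)[CH:3]=[C:7]1c1ncco1`

A cyano group and a hydrogen sit on the ring carbon C9, an oxazole ring sits on C7 through its carbon between nitrogen and oxygen, and a hydrogen sits on C3 in the reaction `N#C[C@@H:9]1[C:1](=O)[CH:3]=[C:7]1c1ncco1>>N#C/[CH:9]=[C:7](\c1ncco1)[CH:3]=[C:1]=O`. The step drawn here, read from left to right, is an electrocyclic ring opening of a cyclobutenone to a vinylketene. The four-membered ring of the reactant runs through C1, C3, C7 and C9, with C1 as the carbonyl carbon and a double bond between C3 and C7. C9 is the one saturated ring carbon and the stereocentre of the reactant, and its ring neighbours are C1 and C7. The bond that breaks is C1-C9, and this opens the ring. In the same step, C3-C7 drops to a single bond, while C7-C9 and C1-C3 each rise to a double bond. In the open-chain product, C1 is a ketene carbon, doubly bonded to both C3 and its oxygen, and C9 bears the cyano group cis to the oxazole ring on C7 across the new double bond. Both barriers are electronic energies in the gas phase, counted from the minimum at the reactant end of the path, on geometries from B3LYP-D3(BJ)/def2-SVP. The barrier of this step: 20.4 kcal/mol at M06-2X/def2-TZVP; 21.4 kcal/mol at ωB97M-V/def2-TZVP; the move, +1.0 kcal/mol. In its class, 96 steps computed alike, the same change comes to +0.9 kcal/mol in the median and to between +0.6 kcal/mol and +1.5 kcal/mol in eight of ten: this step lies inside that span. With the median of the class added, the barrier at M06-2X/def2-TZVP met the one at ωB97M-V/def2-TZVP within 0.6 kcal/mol in eight of ten or more of the counted steps; the same sum and allowance serve for a next step computed alike. This step's own barriers, 20.4 kcal/mol at M06-2X/def2-TZVP and 21.4 kcal/mol at ωB97M-V/def2-TZVP, differ by 1.0 kcal/mol; adding the median gives 21.3 kcal/mol and leaves 0.1 kcal/mol: within the allowance. This step belongs to the 96 steps counted.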